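Groups first, read off the drawing `COC(=O)O[C:7](/[CH:8]=[CH:6]/CCC[CH:3]=[CH2:9])=[CH2:2]>>COC(=O)O[C:7]1=[CH:8][C@@H:6]2CCC[C@@H:3]2[CH2:9][CH2:2]1`: C7 carries the oxygen of a methyl carbonate group, C2 and C9 are bare methylene ends, and C6 and C3 each carry one hydrogen and one end of a chain of three methylene carbons. The step drawn here, read from left to right, is an intramolecular Diels-Alder reaction.

The left side is one open-chain molecule, a triene with the carbonate group on it. Its diene runs C2, C7, C8, C6, with double bonds at C7-C2 and C6-C8 and the single bond C8-C7 between them; C6-C8 is drawn trans, with C7 and the chain on opposite sides. The alkene at the far end of the chain is C3-C9. The right side is also one molecule, a bicycle: a six-membered ring fused to a five-membered ring, with one carbon-carbon double bond, in the six-membered ring. Two bonds form, C6-C3 and C2-C9, each joining an end of the diene to an alkene carbon. C6-C3 is the bond the two rings share, and C6 and C3 are drawn as stereocentres in the product. C7-C2, C6-C8 and C3-C9 each drop to a single bond. C8-C7 rises to a double bond, and the carbonate oxygen on C7 now sits on that alkene.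

Each reaction energy is taken between the reactant and the product, each at its lowest located minimum; the energies are electronic, in the gas phase; one set of geometries, optimised at B3LYP-D3(BJ)/def2-SVP, serves both levels. This step's reaction energy reads -31.2 kcal/mol at B3LYP/def2-SVP and -37.3 kcal/mol at B3LYP-D3(BJ)/def2-SVP; the shift is -6.1 kcal/mol. Among the 360 steps counted for this class, the median shift is -5.7 kcal/mol, with eight of ten between -7.7 kcal/mol and -2.5 kcal/mol; this step is among those counted and lies inside that span. For a further step of this class, the reaction energy at B3LYP-D3(BJ)/def2-SVP is estimated as the one at B3LYP/def2-SVP less 5.7 kcal/mol, with a margin of 3.2 kcal/mol (how far the span above reaches from its median); such a margin covers the move from one level to the other and says nothing of the error left at the second. This step by the rule: -31.2 kcal/mol less 5.7 kcal/mol comes to -36.9 kcal/mol; the calculation at B3LYP-D3(BJ)/def2-SVP has -37.3 kcal/mol, 0.4 kcal/mol away, inside the margin.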